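`C[N+:6](C)([CH2:4][CH3:3])[CH-:9][c:5]1ccccn1`

Which of the bonds H3-C9, H3-C3 and C4-N6 are made, and which are broken, in `C[N+:6](C)([CH2:4][CH3:3])[CH-:9][c:5]1ccccn1>>[CH2:3]=[CH2:4].C[N:6](C)[CH2:9][c:5]1ccccn1`?

As drawn, from left to right, this step is an alpha',beta elimination of a free ammonium ylide over five centres, the ylide carbon taking the beta hydrogen, giving an alkene and a tertiary amine.

What is the reactant? It is a single molecule with two formal charges on neighbouring atoms. N6 bears the positive charge and carries two methyl groups, the ethyl group through C4, and C9. C9 bears the negative charge, one hydrogen and the pyridine ring, joined at C5, the ring carbon next to the ring nitrogen.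

Where does H3 stand? It is one of the three hydrogens on C3, the terminal carbon of the ethyl group. C3 is bonded to C4, C4 to N6 and N6 to C9.

Which bonds change? H3-C9 forms, while H3-C3 and C4-N6 break.

What is new in the products? The one molecule becomes two. C3-C4 rises to a double bond in ethene. In the tertiary amine, N6 is neutral, and C9 is a neutral methylene carbon bearing the former H3.

In this class one molecule passes through the saddle point; its barriers here are measured from the reactant at its lowest located minimum, at B3LYP-D3(BJ)/def2-SVP, gas phase, on that level's own geometries and harmonic frequencies.

To the electronic barrier is added the change in zero-point energy, the energy that a molecule's vibrations keep even at absolute zero.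

In electronic energy the barrier is 17.4 kcal/mol, with zero-point energy 13.2 kcal/mol: this step's correction comes to -4.2 kcal/mol.

The class is counted over 35 steps: their median correction is -3.2 kcal/mol, and four in five of them fall between -4.0 kcal/mol and -1.6 kcal/mol; the step told here lies under that range.

Taking 3.2 kcal/mol off the electronic barrier of each of these steps gave the one with zero-point energy to within 1.6 kcal/mol in at least four cases in five: the margin to keep.

Checked on this step itself: 14.2 kcal/mol from the rule, 13.2 kcal/mol from the calculation, a distance of 1.0 kcal/mol, inside the margin; the margin is the greater distance from the median to an end of the range, so a step past the end nearer the median may still fall inside it.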